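In `C[C:6](=[CH2:9])[CH2:8][O:5][S@:3](=O)c1cccnc1>>C[C:6]([CH2:9][S:3](=O)(c1cccnc1)=[O:5])=[CH2:8]`, the bond C9-S3 has to be made and the bond C8-O5 has to be broken. The step drawn here, read from left to right, is a [2,3] rearrangement of an allyl sulfinate to an allyl sulfone.

What sits at the reacting atoms of the reactant? O5 links the methylene carbon C8 to the sulfur S3. S3 is drawn with a defined configuration; besides O5 it bears a second oxygen by a double bond and a pyridine ring, joined at the carbon meta to the ring nitrogen. C6 carries a methyl group and is bonded to C8 and, by a double bond, to the methylene carbon C9.

Which other bonds among these atoms change? The C9-C6 bond drops to a single bond, the C6-C8 bond rises to a double bond, and the O5-S3 bond rises to a double bond. At the saddle point the reacting atoms form a ring of five atoms.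

What is new in the product? S3 now bears C9 and two doubly bonded oxygens, O5 among them, and C8 is the methylene end of the new double bond.

Counted from the reactant at its lowest located minimum: electronic energies, gas phase, geometries from B3LYP-D3(BJ)/def2-SVP throughout. From B3LYP/def2-SVP to B3LYP-D3(BJ)/def2-SVP this step's barrier goes from 37.2 kcal/mol to 36.1 kcal/mol: by -1.1 kcal/mol. In its class the 98 steps computed alike have a median move of -1.2 kcal/mol; the middle eight tenths reach from -2.2 kcal/mol to +0.3 kcal/mol: this step lies inside that span. In size the class's median move, -1.2 kcal/mol, stays under the allowance, so the allowance matters more; for a next step computed alike expect the barrier at B3LYP-D3(BJ)/def2-SVP within 1.5 kcal/mol of its barrier at B3LYP/def2-SVP plus the class's median: for eight of ten or more of the counted steps the allowance was enough. Taken as it is, this step's barrier at B3LYP/def2-SVP misses the one at B3LYP-D3(BJ)/def2-SVP by 1.1 kcal/mol; with the median added it reads 36.0 kcal/mol and misses by 0.1 kcal/mol: within the allowance. None of the 98 steps counted is this step.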